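A student asks: in `C[N:3]=[C:9]=Nc1ccc(C#N)cc1.C[C:1](=[O:4])[OH:7]>>C[NH:3]/[C:9](=N/c1ccc(C#N)cc1)[O:4][C:1](C)=[O:7]`, which bonds have to be made and broken, and what margin belongs on the barrier of a step like this one?

N3-H7 and C9-O4 have to be made, and O7-H7 has to be broken. The step drawn here, read from left to right, is an addition of a carboxylic acid to a carbodiimide over a ring of six, giving the O-acylisourea.

Let us take the two molecules atom by atom. The carbodiimide `C[N:3]=[C:9]=Nc1ccc(C#N)cc1` has C9 at its centre, with no hydrogen on it and a double bond to each of its two nitrogens. One of these nitrogens is N3, which carries a methyl group. The other carries a phenyl ring with a cyano group at the para position. The acid `C[C:1](=[O:4])[OH:7]` is acetic acid: C1 bears a methyl group, a double bond to O4 and a single bond to O7, and O7 bears H7.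

Now read across the arrow. H7 passes from O7 to N3, and N3-C9 drops to a single bond. The oxygen that joins C9 is O4, the carbonyl oxygen of the acid. On the acid side, O4-C1 drops to a single bond and C1-O7 rises to a double bond. In the product, O4 bridges C9 and C1, and O7 is the carbonyl oxygen on C1. N3 carries the former H7 and its methyl group. C9 has three neighbours there: N3, O4 and the nitrogen with the phenyl ring, to which it is double-bonded.

Barriers are heights above the separated molecules; every barrier here is an electronic energy at B3LYP-D3(BJ)/def2-SVP; every structure stays as optimised in the gas phase; a solvent model changes the energy alone. From a conductor-like polarizable continuum model of acetonitrile to the SMD (solvation model based on density) continuum model of acetonitrile this step's barrier goes from 7.3 kcal/mol to 7.9 kcal/mol, a shift of +0.6 kcal/mol with the change of model. Taking the 69 counted steps of the class together, the median shift of the barrier is +0.8 kcal/mol; eight of ten lie between +0.5 kcal/mol and +1.2 kcal/mol; this step belongs to those counted and lies within that span. Should a further step of the class come up, the class's rule gives that step's barrier in the SMD model of acetonitrile as the one in the conductor-like model of acetonitrile plus 0.8 kcal/mol; the margin that goes with the estimate is 0.4 kcal/mol (so far does the span reach from its median); the margin is as wide as the shift scatters in the class and says nothing of a model's accuracy. Carried out on this step, the rule gives 7.3 kcal/mol plus 0.8 kcal/mol, that is 8.1 kcal/mol; computed in the SMD model of acetonitrile, the barrier is 7.9 kcal/mol, and that leaves 0.2 kcal/mol, inside the margin; had nothing been added, 0.6 kcal/mol would lie between the two. On the same geometries the more reliable ωB97M-V/def2-TZVP puts this step's gas-phase barrier 7.3 kcal/mol higher than B3LYP-D3(BJ)/def2-SVP does.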